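Notes to self on a hydrogen shift, `C[CH:9](C)[NH:8][N:2]=[CH2:7]>>C[C-:9](C)/[NH+:8]=[N:2]\[CH3:7]`. Start with what is drawn. In the reactant `C[CH:9](C)[NH:8][N:2]=[CH2:7]`, C9 carries two methyl groups, the hydrogen H9 and the nitrogen N8. N8 has a hydrogen of its own and is joined to N2. N2 is double-bonded to C7, a terminal methylene carbon. The chain that matters runs C9, N8, N2, C7, with H9 at one end of it.

In the product `C[C-:9](C)/[NH+:8]=[N:2]\[CH3:7]`, the former H9 sits on C7, which has become a methyl carbon. C9 keeps its two methyl groups and is drawn with a negative formal charge; N8, still carrying its hydrogen, is drawn with a positive one. What has to happen: C9-H9 breaks and C7-H9 forms. Going by the drawings, C9-N8 stays a single bond in both structures, the double bond between C7 and N2 is gone, so C7-N2 drops to a single bond, and a double bond is now drawn between N8 and N2. The molecule is neutral overall on both sides, but only the product is drawn with separated charges.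

Questions to carry through. How high is the barrier for moving H9 from one end of the chain to the other? What does the product cost against the reactant? And, the real point of these notes: how does the number differ from one level to another when the structures stay the same?

Convention before any number: energies are given in electronic energy at B3LYP-D3(BJ)/def2-SVP in the gas phase, unless something else is named, and a barrier is counted from the minimum at the reactant end of the path. The saddle point and the two minima next to it were optimised there, and every other level is a single point on those structures.

At the geometry's own level the hydrogen shift has a barrier in electronic energy above the minimum at the reactant end of the path at B3LYP-D3(BJ)/def2-SVP in the gas phase that comes to 46.5 kcal/mol. The product end comes with a reaction energy of 21.8 kcal/mol in electronic energy between the minima at the two ends of the path at B3LYP-D3(BJ)/def2-SVP in the gas phase.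

Now the other levels, beginning with the one whose name differs only by the missing dispersion correction. There the calculation gives a barrier in electronic energy above the minimum at the reactant end of the path at B3LYP/def2-SVP//B3LYP-D3(BJ)/def2-SVP in the gas phase that comes to 47.0 kcal/mol. As for the shift, set against B3LYP-D3(BJ)/def2-SVP, B3LYP/def2-SVP//B3LYP-D3(BJ)/def2-SVP moves the barrier, counted from the minimum at the reactant end of the path, by 0.6 kcal/mol, which counts as about the same, both in electronic energy in the gas phase. The matching product end is a reaction energy of 21.4 kcal/mol in electronic energy between the minima at the two ends of the path at B3LYP/def2-SVP//B3LYP-D3(BJ)/def2-SVP in the gas phase.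

Next, the two levels with the triple-zeta basis set. The first of them yields a barrier in electronic energy above the minimum at the reactant end of the path at M06-2X/def2-TZVP//B3LYP-D3(BJ)/def2-SVP in the gas phase that comes to 51.0 kcal/mol. Set against B3LYP-D3(BJ)/def2-SVP, M06-2X/def2-TZVP//B3LYP-D3(BJ)/def2-SVP raises the barrier, counted from the minimum at the reactant end of the path, by 4.5 kcal/mol, both in electronic energy in the gas phase. Between the two minima I note a reaction energy of 24.8 kcal/mol in electronic energy between the minima at the two ends of the path at M06-2X/def2-TZVP//B3LYP-D3(BJ)/def2-SVP in the gas phase.

For the remaining level the same saddle point has a barrier in electronic energy above the minimum at the reactant end of the path at ωB97M-V/def2-TZVP//B3LYP-D3(BJ)/def2-SVP in the gas phase that comes to 49.7 kcal/mol. Its product end stands at a reaction energy of 25.9 kcal/mol in electronic energy between the minima at the two ends of the path at ωB97M-V/def2-TZVP//B3LYP-D3(BJ)/def2-SVP in the gas phase. For the shift, set against B3LYP-D3(BJ)/def2-SVP, ωB97M-V/def2-TZVP//B3LYP-D3(BJ)/def2-SVP raises the barrier, counted from the minimum at the reactant end of the path, by 3.2 kcal/mol, both in electronic energy in the gas phase.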